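`[Pd+:4](<-[OH:6][B-:1](O)(O)[c:5]1ccc(cc1)F)(<-[P:2](c1ccccc1-c1ccccc1)(C(C)(C)C)C(C)(C)C)[c:3]1c(C2CC2)cc(nn1)-c1c(=O)[nH]c([nH]c1)=O`

You asked what this step does, and the quickest way in is to look at what stays the same on both sides: Pd4 keeps C3 of the pyridazine ring, that ring keeps its cyclopropyl group and its uracil ring, the phosphine stays on the metal, and O6 stays attached to both Pd4 and B1. Here is the step: `[Pd+:4](<-[OH:6][B-:1](O)(O)[c:5]1ccc(cc1)F)(<-[P:2](c1ccccc1-c1ccccc1)(C(C)(C)C)C(C)(C)C)[c:3]1c(C2CC2)cc(nn1)-c1c(=O)[nH]c([nH]c1)=O>>[Pd:4]([c:5]1ccc(cc1)F)([c:3]1nnc(-c2c[nH]c([nH]c2=O)=O)cc1C1CC1)(<-[P:2](c1ccccc1-c1ccccc1)(C(C)(C)C)C(C)(C)C)<-[OH:6][B:1](O)O`. A neural network potential named OrbMol v2 gave energies and coordinates. Now read the starting form atom by atom. The drawing gives the positively charged Pd4 three neighbours: C3, O6 and P2. The phosphine is biphenylyl di-tert-butylphosphine, bound through P2. C3 sits beside a ring nitrogen, and the cyclopropyl group occupies the neighbouring ring carbon on its other side. O6 is a hydroxyl oxygen that gives its electrons to Pd4 while also bonded to B1. B1 carries a negative charge and holds O6, two further hydroxyl groups and C5 of a fluorophenyl ring, with the fluorine across that ring from C5. That ring is the group that travels. The step is an aryl transfer from boron to palladium (a transmetalation). Pd4-C5 forms and C5-B1 breaks. In the end form, both charges are gone and B1 holds three oxygen atoms, while Pd4 has four neighbours. The drawing still leaves some things open. Does the travelling ring reach the metal before the step begins? C5 already touches Pd4 at the start, though the drawing shows no bond between the two. How do the atoms around the metal arrange themselves on the way over? At the top the four atoms on Pd4 pair off, C5 across from P2 and O6 across from C3. What happens to the two bonds at the heart of the step? Pd4-C5 moves from 2.38 Å through 2.15 Å at the top to 2.02 Å. C5-B1 is 1.64 Å at the outset and 1.98 Å at the top. What does the oxygen bridge do meanwhile? At the outset Pd4-O6 is 2.14 Å, at the top 2.15 Å, and B1-O6 runs from 1.55 Å through 1.48 Å at the top to 1.40 Å. Does the line through O6 and the metal to C3 survive the passage? At the top the angle C3-Pd4-O6 comes to 164°; it is 163° at the outset and 165° at the finish. And what of the bond to the pyridazine ring, where we began? Pd4-C3 measures 1.99 Å at the top, against 1.98 Å at the outset and 1.99 Å at the finish. The potential was trained to match ωB97M-V with def2-TZVPD. What does the passage cost in energy? Gas-phase electronic energy is meant, counted from the starting form. The path crosses a saddle point 9.3 kcal/mol above the start. The path started from a single initial conformer. The step ends 10.4 kcal/mol below its start. The same profile carries a return barrier of 19.7 kcal/mol. Just this one step of the cycle was calculated.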